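Which bonds have to be made and broken in this step, `[BH3-:4][NH3+:7].C[C:6](C)=[N:5]c1cccnc1>>[BH2:4][NH2:7].C[CH:6](C)[NH:5]c1cccnc1`?

As drawn, from left to right, this step is a transfer of two hydrogens from an amine borane to an imine.

Start with the labels. H7-N5 and H4-C6 are the two new bonds on the product side, and H7-N7 and B4-H4 are the two that are gone. H7 passes from N7 to N5, and H4 passes from B4 to C6. C6-N5 drops to a single bond.

Now take each molecule in turn. On the left, the amine borane has B4 joined to N7, with three hydrogens on each of these atoms, a formal negative charge on B4 and a formal positive charge on N7. Its partner is the imine, in which C6 carries two methyl groups and a double bond to N5. N5 also carries a pyridine ring. That ring has six atoms, one of them nitrogen. One ring carbon separates the ring nitrogen from the carbon attached to N5.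

On the right, the boron product has B4 joined to N7, with two hydrogens on each of these atoms and no formal charge. The other product is an amine: C6 bears the former H4 and the two methyl groups, and N5 bears the former H7, C6 and the pyridine ring.

A reaction energy is the difference between the separate, relaxed molecules of the two sides; the comparison is of electronic energies in the gas phase; only the level of the energy changes: the geometries are those of B3LYP-D3(BJ)/def2-SVP.

This step's reaction energy is -29.1 kcal/mol at B3LYP-D3(BJ)/def2-SVP and -27.2 kcal/mol at B3LYP-D3(BJ)/def2-TZVP: the reaction energy shifts by +1.9 kcal/mol.

In this class, with 127 steps counted, the median shift is +1.1 kcal/mol, with eight of ten between +0.5 kcal/mol and +1.8 kcal/mol; this step, one of those counted, lies over that span.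

For a further step in this class, its reaction energy at B3LYP-D3(BJ)/def2-SVP plus 1.1 kcal/mol stands for the one at B3LYP-D3(BJ)/def2-TZVP, usually to within 0.7 kcal/mol (how far the span above reaches from its median); such a margin covers the move from one level to the other and says nothing of the error left at the second.

For this step the rule yields -29.1 kcal/mol plus 1.1 kcal/mol, that is -28.0 kcal/mol, where B3LYP-D3(BJ)/def2-TZVP gives -27.2 kcal/mol; the difference, 0.8 kcal/mol, is outside the margin.

How often such an estimate holds was counted on some computed cases of the class; for further cases it may hold less often.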